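`C[N:4]=[N+:7]=[N-:9].COC(=O)C[C:6]#[CH:1]`

Let us start at the board with the ring of atoms in which the bonds change: N4, N7, N9, C1 and C6, five atoms in all. Here is the step as drawn: `C[N:4]=[N+:7]=[N-:9].COC(=O)C[C:6]#[CH:1]>>COC(=O)C[c:6]1[n:4](C)[n:7][n:9][cH:1]1`. The step drawn here, read from left to right, is a 1,3-dipolar cycloaddition of an azide to an alkyne.

Take the azide `C[N:4]=[N+:7]=[N-:9]`. N4 carries the methyl group and is joined to N7. N7 bears the formal plus charge, and N9, at the terminus of the chain, bears the formal minus charge. The partner is the alkyne `COC(=O)C[C:6]#[CH:1]`. C1 carries the hydrogen, and C6 carries a methylene group that leads on to the methyl ester. C6 and C1 are joined by the triple bond.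

Now the right-hand side, `COC(=O)C[c:6]1[n:4](C)[n:7][n:9][cH:1]1`. We draw the two new bonds, N4-C6 and N9-C1, and the ring closes. The remaining links of the ring are N4-N7, N7-N9 and C6-C1, each of them present on both sides of the arrow. N4 still carries its methyl group, and N7 and N9 carry no substituent. Count the neighbours of C6 on this side: N4, C1 and the methylene carbon. C1 has N9, C6 and its hydrogen. The methyl group and the ester arm therefore stand on neighbouring ring atoms, and the ester itself stays outside the ring.

We need conventions for our numbers. Unless something else is named, an energy here is an electronic energy at B3LYP-D3(BJ)/def2-SVP in the gas phase and a barrier is counted from the complex of the two partners. For the bonds, by bond order is meant the Wiberg bond order in the IAO basis.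

On the path, the atoms to watch are N4 with C6, and N9 with C1. 1% into the stretch of the path in which the bonds change, the electronic energy at B3LYP-D3(BJ)/def2-SVP in the gas phase stands at 11.9 kcal/mol above the complex of the two partners; N4-C6 is 2.50 Å long (bond order 0.07), N9-C1 is 2.48 Å long (0.07).

Where does the transition state lie? The transition state lies at 30% of the stretch of the path in which the bonds change.

How high does that saddle point stand? The calculation finds a barrier that comes to 19.5 kcal/mol in electronic energy above the complex of the two partners at B3LYP-D3(BJ)/def2-SVP in the gas phase. Beside it stands a barrier that comes to 23.9 kcal/mol in electronic energy above the complex of the two partners at ωB97M-V/def2-TZVP//B3LYP-D3(BJ)/def2-SVP in the gas phase.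

How far have the two forming bonds come at that saddle point? The two forming bonds have made 22% of their change in bond order at the transition state, on average: by that measure (under 40% early, over 60% late) it is early; where it lies on the way, in per cent of the stretch, is another measure. The path has a single stage.

We return to N4 and C6, and to N9 and C1, at the close of the stretch. 100% into the stretch of the path in which the bonds change, the electronic energy at B3LYP-D3(BJ)/def2-SVP in the gas phase stands at 59.0 kcal/mol below the complex of the two partners; N4-C6 is 1.45 Å long (bond order 1.18), N9-C1 is 1.38 Å long (1.31). The path goes on beyond the point at 100% of that stretch: the energy there is still 10.7 kcal/mol above the minimum at the product end of the path. For the step as drawn, the calculation gives a reaction energy that comes to -69.7 kcal/mol in electronic energy between the minima at the two ends of the path at B3LYP-D3(BJ)/def2-SVP in the gas phase.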